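In the reaction `c1ccc(-[c:1]2nc[cH:9][n:7][n:5]2)cc1.c1csc([C:8]#[CH:2])c1>>c1ccc(-[c:1]2nc[cH:9][cH:2][c:8]2-c2cccs2)cc1.[N:7]#[N:5]`, a phenyl group sits on C1 and a thienyl group on C8. C1 lies in the ring between N5 and a second ring nitrogen, and C9 carries a hydrogen and is joined to N7. N5 and N7 are bonded to each other. At the other end of the triple bond, C2 carries a hydrogen. The first partner is a six-membered ring with three nitrogen atoms, and the second is a terminal alkyne. As drawn, C1-C8 and C9-C2 form, C1-N5 and N7-C9 break, and N5 and N7 leave as dinitrogen. C8 and C2 enter the ring in their place.

The step drawn here, read from left to right, is a Diels-Alder reaction of a triazine or pyridazine with an alkyne in which dinitrogen leaves in the same kinetic step. From the saddle point the path followed at this level leads down to the aromatic ring and N2 and passes the bicyclic adduct's geometry without stopping at a minimum.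

The forecaster pictured a path in two stages through one transition state, with the carbon-carbon bonds forming in the first stage and the nitrogen pair departing in the second. The transition state should then belong to the first stage and lie early, with the carbon-nitrogen bonds essentially intact. The forecaster reasoned that the change of hybridization at the phenyl-bearing C1 would be best accommodated, so that C1-N5 would loosen before N7-C9. The forecaster reasoned that counting from the complex of the two partners would add to the barrier.

For the energies that follow, barriers are counted from the complex of the two partners; unless something else is named they are given in electronic energy, in the gas phase, at B3LYP-D3(BJ)/def2-SVP. For the bonds, the bond orders are of Wiberg's kind, in the IAO basis.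

The shape of the path comes first. The blind forecast that the path would run in two stages holds: the path runs in two stages through a single transition state, with no minimum between them.

Where does the transition state lie? The transition state lies at 14% of the stretch of the path in which the bonds change. Take C9-C2 and then the other three bonds: 14% into the stretch of the path in which the bonds change, the electronic energy at B3LYP-D3(BJ)/def2-SVP in the gas phase stands at 23.3 kcal/mol above the complex of the two partners; C1-C8 is 2.78 Å long (bond order 0.12), C9-C2 is 1.90 Å long (0.51), C1-N5 is 1.37 Å long (1.26), N7-C9 is 1.40 Å long (1.19). Comparing the two forming bonds, C9-C2 is further along than C1-C8 at the transition state. The blind forecast that the transition state would be early holds: the four forming and breaking bonds have made 18% of their change in bond order at the transition state, on average: by that measure (under 40% early, over 60% late) it is early; where it lies on the way, in per cent of the stretch, is another measure.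

How high is this saddle point? One answer, from single points on these geometries, is a 30.8 kcal/mol barrier in electronic energy above the complex of the two partners at ωB97M-V/def2-TZVP//B3LYP-D3(BJ)/def2-SVP in the gas phase. The path's own figure is a 23.3 kcal/mol barrier in electronic energy above the complex of the two partners at B3LYP-D3(BJ)/def2-SVP in the gas phase. The blind forecast of 27.0 kcal/mol for the barrier in electronic energy above the complex of the two partners at B3LYP-D3(BJ)/def2-SVP in the gas phase lies 3.7 kcal/mol over the calculated value.

In what sequence do the bonds change? Along the path C9-C2 changes before C1-C8, and along the path C1-N5 lags behind C1-C8. Turning to the two bonds that break, C1-N5 is half changed at 70% of the stretch of the path in which the bonds change, and N7-C9 is half changed at 69% of that stretch. The blind forecast that C1-N5 would change before N7-C9 along the path does not hold: along the path N7-C9 and C1-N5 change together.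

Then look at C1-N5 and N7-C9 once more, with C1-C8 beside them: 74% into the stretch of the path in which the bonds change, the electronic energy at B3LYP-D3(BJ)/def2-SVP in the gas phase stands at 13.6 kcal/mol below the complex of the two partners; C1-C8 is 1.50 Å long (bond order 1.03), C9-C2 is 1.47 Å long (1.12), C1-N5 is 1.77 Å long (0.59), N7-C9 is 1.77 Å long (0.60). At 74% of that stretch the path is not yet at its end: the energy there lies 73.2 kcal/mol above the minimum at the product end of the path. The step comes with a -86.8 kcal/mol reaction energy in electronic energy between the minima at the two ends of the path at B3LYP-D3(BJ)/def2-SVP in the gas phase.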